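`C[C:3](C)=[S+:7][O-:5].O=C/[CH:2]=[CH:9]/C(F)(F)F>>C[C:3]1(C)[S:7][O:5][C@H:9](C(F)(F)F)[C@H:2]1C=O`

`C[C:3](C)=[S+:7][O-:5].CC/[CH:9]=[CH:2]/C=O>>CC[C@@H:9]1[O:5][S:7][C:3](C)(C)[C@H:2]1C=O`

The two reactions drawn here belong to one class: read from left to right, each is a 1,3-dipolar cycloaddition of a sulfine (a thiocarbonyl oxide) to an alkene.

The trifluoromethyl member and the ethyl member start from the same sulfine, and it reacts through the same three atoms in each. Its carbon, C3, carries two methyl groups and is double-bonded to S7, which bears a formal positive charge; S7 is singly bonded to O5, which bears a formal negative charge. The partner in each reaction is an aldehyde with a double bond between C2 and C9, drawn trans. C2 carries the formyl group and one hydrogen. Two new bonds form in each reaction: C3-C2 and O5-C9. C3-S7 drops to a single bond, C2-C9 drops to a single bond, and no bond breaks as drawn. The one group that differs stands on C9: a trifluoromethyl group in the trifluoromethyl member, an ethyl group in the ethyl member. It is attached directly to a reacting atom: C9 is one end of the new O5-C9 bond. Each product is a neutral five-membered ring running C3, S7, O5, C9, C2, with the formyl group still on C2 and stereocentres at C2 and C9.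

For either member a barrier is the height above the separated molecules; gaps of 1.0 kcal/mol or less are left uncalled; each structure is optimised at B3LYP-D3(BJ)/def2-SVP, and the harmonic frequencies are computed on it at the same level; the barriers are given at B3LYP-D3(BJ)/def2-SVP, in the gas phase, all of them; the free energies are for 298.15 K, each molecule taken as an ideal gas at 1 atm; the free energy, unlike the electronic energy, counts that two separate molecules give up free motion to reach one saddle point. Each member's transition state is the exo one; the endo paths are not compared here.

The trifluoromethyl member's barrier stands at 6.0 kcal/mol and the ethyl member's at 8.2 kcal/mol in electronic energy; between the two lies a gap of 2.2 kcal/mol, the trifluoromethyl member being the lower.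

In free energy the barrier is 22.0 kcal/mol for the trifluoromethyl member and 23.7 kcal/mol for the ethyl member; the trifluoromethyl member's is the lower by 1.7 kcal/mol.

Going from electronic energy to free energy, the barrier of the trifluoromethyl member moves by +16.0 kcal/mol, that of the ethyl member by +15.5 kcal/mol; the gap, the ethyl member's barrier less the trifluoromethyl member's, goes from +2.2 kcal/mol to +1.7 kcal/mol: a move of 0.5 kcal/mol.

Among 436 counted pairs that 356 reactions of the class form, a single barrier moves by a median of 14.8 kcal/mol, the gap of a pair by a median of 0.4 kcal/mol, signs left aside; eight of ten gaps stay within 0.8 kcal/mol; of the 297 pairs whose gap is called in electronic energy, the order in free energy is the same in 245, the reverse in none and too close to call in 52; this pair is one of those counted.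

As for a further pair of this class, carry the gap over from electronic energy to free energy unchanged and allow 0.8 kcal/mol, which covers eight cases of ten; the barriers themselves move at least twice as far: 14.8 kcal/mol in the median against 0.4 kcal/mol; how true the harmonic treatment is lies outside these numbers.

Worked on this pair: a move of 0.5 kcal/mol, within the allowance of 0.8 kcal/mol; and the order stands: the lower barrier is the trifluoromethyl member's in electronic energy and in free energy.

How often such an estimate holds was counted on some computed cases of the class; for further cases it may hold less often.

The def2-SVP basis is too small for the bonds of oxidised sulfur. With the geometries unchanged, a better level, ωB97M-V/def2-TZVP, gives electronic barriers of 17.9 kcal/mol for the trifluoromethyl member and 19.4 kcal/mol for the ethyl member.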